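`C=C/C=C/[c:3]1o[cH:9][cH:2][cH:7]1.C/[CH:6]=[CH:4]\C=O`

Start with the ring of six atoms in which the bonds change: C3, C7, C2 and C9 from one partner, C6 and C4 from the other. Here is the step as drawn: `C=C/C=C/[c:3]1o[cH:9][cH:2][cH:7]1.C/[CH:6]=[CH:4]\C=O>>C=C/C=C/[C@@:3]12O[C@@H:9]([CH:2]=[CH:7]1)[C@@H:4](C=O)[C@H:6]2C`. As drawn, from left to right, this step is a Diels-Alder reaction.

What has to happen in that ring? C3-C6 forms and C9-C4 forms, so two new bonds close it. C6-C4 drops to a single bond, and so do C3-C7 and C2-C9, while C7-C2 rises to a double bond. Look at the product and you find the ring oxygen still joined to C3 and C9, now as a bridge between them. C3 keeps its unsaturated chain, C4 its formyl group and C6 its methyl group. The transition state is endo, with formyl as the reference group, and s-cis: the oxygen of the carbonyl group on C4 lies on the same side of its bond to C4 as the double bond C6-C4.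

Now, you are going to hear about "the barrier" of this one saddle point, so what is open? How high is it? From where do you count? What does the number do when the level or the medium changes?

Begin with our convention: unless something else is named, an energy here is an electronic energy at ωB97M-V/def2-TZVP on geometries from B3LYP-D3(BJ)/def2-SVP in the gas phase and a barrier is counted from the separated molecules. For this step the calculation arrives at a 20.2 kcal/mol barrier at ωB97M-V/def2-TZVP//B3LYP-D3(BJ)/def2-SVP in the gas phase, in electronic energy, above the separated molecules.

Is that the one possible starting point? The two partners can also begin as a complex. Take that zero, and the climb comes out as a 25.6 kcal/mol barrier at ωB97M-V/def2-TZVP//B3LYP-D3(BJ)/def2-SVP in the gas phase, in electronic energy, above the complex of the two partners. How far apart do the two zeros lie? Counted from the complex of the two partners the barrier in electronic energy at B3LYP-D3(BJ)/def2-SVP in the gas phase is 6.7 kcal/mol higher than counted from the separated molecules. Keep basis-set superposition in mind: with a double-zeta basis, partners that sit close use each other's basis functions, so the complex and the saddle point both come out a few kcal/mol too low relative to the separated molecules.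

Now keep the geometries and change the method. What do you get? The barrier in electronic energy above the separated molecules in the gas phase, always with the saddle point and the minima on both sides as optimised at B3LYP-D3(BJ)/def2-SVP, comes to 20.0 kcal/mol at B3LYP-D3(BJ)/def2-SVP, 19.2 kcal/mol at B3LYP-D3(BJ)/6-31G(d), 18.2 kcal/mol at PBE0-D3(BJ)/def2-TZVP, 20.9 kcal/mol at ωB97X-D/6-311+G(d,p) and 20.2 kcal/mol at ωB97M-V/def2-TZVP.

Take the shifts one by one, each against the level of the geometry. Set against B3LYP-D3(BJ)/def2-SVP, B3LYP-D3(BJ)/6-31G(d)//B3LYP-D3(BJ)/def2-SVP moves the barrier, counted from the separated molecules, by 0.8 kcal/mol: the two values count as about the same; both barriers are in electronic energy in the gas phase. Next, set against B3LYP-D3(BJ)/def2-SVP, PBE0-D3(BJ)/def2-TZVP//B3LYP-D3(BJ)/def2-SVP lowers the barrier, counted from the separated molecules, by 1.8 kcal/mol; both barriers are in electronic energy in the gas phase. Then, set against B3LYP-D3(BJ)/def2-SVP, ωB97X-D/6-311+G(d,p)//B3LYP-D3(BJ)/def2-SVP moves the barrier, counted from the separated molecules, by 0.9 kcal/mol: the two values count as about the same; both barriers are in electronic energy in the gas phase.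

And the medium? Two continuum models for each of two solvents come last. The barrier, counted from the separated molecules, moves by 0.3 kcal/mol on the way from the gas phase into a conductor-like polarizable continuum model of acetonitrile, at B3LYP-D3(BJ)/def2-SVP, in electronic energy: the two values count as about the same. Next, the barrier, counted from the separated molecules, moves by 0.5 kcal/mol on the way from the gas phase into the SMD (solvation model based on density) continuum model of acetonitrile, at B3LYP-D3(BJ)/def2-SVP, in electronic energy: the two values count as about the same. Then, the barrier, counted from the separated molecules, moves by 0.1 kcal/mol on the way from the gas phase into a conductor-like polarizable continuum model of toluene, at B3LYP-D3(BJ)/def2-SVP, in electronic energy: the two values count as about the same. Finally, the barrier, counted from the separated molecules, moves by 0.9 kcal/mol on the way from the gas phase into the SMD (solvation model based on density) continuum model of toluene, at B3LYP-D3(BJ)/def2-SVP, in electronic energy: the two values count as about the same.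

Where does the step lead? The step shows a 7.6 kcal/mol reaction energy at B3LYP-D3(BJ)/def2-SVP in the gas phase, in electronic energy, between the minima at the two ends of the path. It has a -2.7 kcal/mol reaction energy at ωB97M-V/def2-TZVP//B3LYP-D3(BJ)/def2-SVP in the gas phase, in electronic energy, between the minima at the two ends of the path.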